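Notes on the sulfonyl diazo step, for later. Start with what the forecaster could see: the structures, the bonds that change, the level, the medium and what was asked. It saw no number of the calculation, so everything it said came from reading the drawings.

The reaction as drawn: `O=S(=O)(c1ccccc1)[CH:6]=[N+:8]=[N-:3].C/[CH:5]=[CH:7]\C=O>>C[C@H:5]1[N:3]=[N:8][C@@H:6](S(=O)(=O)c2ccccc2)[C@H:7]1C=O`. As drawn, from left to right, this step is a 1,3-dipolar cycloaddition of a diazo compound to an alkene. Partner A is `[N-:3]=[N+:8]=[CH:6]S(=O)(=O)c1ccccc1`, which bears N3, C6 and N8, and partner B is `C/[CH:5]=[CH:7]\C=O`, which bears C5 and C7.

Reading the drawing, C6 carries a hydrogen and the phenylsulfonyl group and sits at one end of the diazo chain. It is bonded to N8, which is bonded to the terminal N3. In partner B the double bond joins C5, which carries the methyl group, to C7, which carries the aldehyde group, and these two groups are cis. C6-C7 and N3-C5 form, and a ring of five atoms closes: C5, N3, N8, C6 and C7. C6-N8 and C7-C5 each drop to a single bond. The path in these notes is the s-cis one: the oxygen of the carbonyl group on C7 stands on the same side of its bond to C7 as the double bond C7-C5.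

The forecaster reasoned that C6 would be the nucleophilic end of the dipole and N3 the electrophilic end. It argued that the aldehyde group would activate the alkene. It reasoned that the sulfonyl group and the cis methyl group would both push the barrier up. The forecaster mistook C7 for the electrophilic end of the alkene, which in this enal is C5, and on that basis judged C6-C7 to be the better pairing of nucleophile and electrophile, so it expected that bond to be clearly the shorter of the two at the transition state. It reasoned that N3 would be the poorer bond former and that the methyl group on C5 would hold the other bond back. The forecaster expected a strongly exothermic step because two sigma bonds would form from a pi system. The forecaster concluded that the transition state would be early.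

Now the calculation. The path has a single stage. Before any energy, the convention: the level is PBE0-D3(BJ)/def2-TZVP//B3LYP-D3(BJ)/def2-SVP in the gas phase and the energies are given in electronic energy, unless something else is named; a barrier is counted from the separated molecules. As for distortion and interaction, the 24.3 kcal/mol of electronic energy to distort partner A, the 7.6 kcal/mol of electronic energy to distort partner B and the electronic interaction energy of -22.4 kcal/mol between them add up to the barrier of 9.5 kcal/mol in electronic energy above the separated molecules at B3LYP-D3(BJ)/def2-SVP in the gas phase. The headline figure for these notes is a barrier of 13.9 kcal/mol in electronic energy above the separated molecules at PBE0-D3(BJ)/def2-TZVP//B3LYP-D3(BJ)/def2-SVP in the gas phase. The blind forecast of 17.5 kcal/mol for the barrier in electronic energy above the separated molecules at PBE0-D3(BJ)/def2-TZVP//B3LYP-D3(BJ)/def2-SVP in the gas phase lies 3.6 kcal/mol over the calculated value. For the whole step the calculation has a reaction energy of -35.4 kcal/mol in electronic energy between the separate, relaxed molecules of the two sides at PBE0-D3(BJ)/def2-TZVP//B3LYP-D3(BJ)/def2-SVP in the gas phase.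

Next, the saddle point itself, one forming bond at a time. The optimised structure has C6-C7 measuring 2.30 Å at the transition state. The forecast of 2.20 Å for C6-C7 is 0.10 Å shorter than the calculated value and counts as a hit. At the nitrogen end of the ring the calculation shows N3-C5 measuring 2.13 Å. The forecast of 2.65 Å for N3-C5 is 0.52 Å longer than the calculated value. The guess that C6-C7 would be clearly the shorter forming bond does not hold: N3-C5 is the shorter. For scale, the ring of the product has C6-C7 measuring 1.54 Å at the product end of the path and N3-C5 measuring 1.49 Å.

Lengths alone are only part of it, so on to bonding. For what comes next, by bond order is meant the Wiberg bond order in the IAO basis, by charge the IAO charge, at B3LYP-D3(BJ)/def2-SVP. The saddle point carries C6-C7 with a bond order of 0.30 at the transition state and N3-C5 with a bond order of 0.36. Among the bonds present from the start, the calculation has C6-N8 with a bond order of 1.29, C7-C5 with a bond order of 1.46 and N3-N8 with a bond order of 2.22.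

The frontier orbitals are worth a line here. On that front, the gap from the HOMO of partner B to the LUMO of partner A at B3LYP-D3(BJ)/def2-SVP, 4.4 eV, is smaller than the gap from the HOMO of partner A to the LUMO of partner B at B3LYP-D3(BJ)/def2-SVP, 5.1 eV. Across the two molecules, partner A has given up 0.05 e of charge at the transition state, and partner B has taken up 0.05 e of charge at the transition state.

That leaves the question of where on the path the saddle point sits. C6-C7 stands at 32% of its change in bond order at the transition state, and N3-C5 stands at 37% of its change in bond order. On average the two forming bonds stand at 34% of their change in bond order, and the calculation also has a synchronicity of 0.92 at the transition state. The blind forecast that the transition state would be early holds: the transition state is early.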